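The forecaster could see the two structures, the bonds that change, the level, the medium and what was asked. It could see no number of the calculation.

Which molecules meet, and what can be read off them? Partner A is `[CH2:1]=[C:5]([CH3:7])C(=C)O`, which bears C1, H7, C5 and C7, and partner B is `[CH2:3]=[C:9](C)C`, which bears C3 and C9. In partner A the double bond C1-C5 ends in the methylene carbon C1. C5 also bears a methyl carbon, C7, which holds H7, and the carbon with the hydroxyl group. In partner B a double bond joins the methylene end C3 to C9, and C9 bears two methyl groups.

Which bonds change? C9-C1 forms and C3-H7 forms, while C7-H7 breaks. C1-C5 drops to a single bond, C9-C3 drops to a single bond, and C5-C7 rises to a double bond. The reacting atoms form a ring of six atoms at the transition state.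

How high should the climb be? The forecaster reasoned that two simple alkenes would pair badly, since partner B would offer no low-lying acceptor orbital. It expected the two methyl groups on C9 to push the barrier up, with a quaternary centre forming beside the new bond. The forecaster judged that the hydroxyl group and its neighbouring double bond would donate into C1-C5 and would soften the barrier somewhat. The forecaster concluded that the upward push would outweigh that softening.

Where should the hydrogen stand at the saddle point? The forecaster pictured C7-H7 as stretched only modestly. It expected C3-H7 to be still well longer than a normal carbon-hydrogen bond.

What look should the transition state have? The forecaster reasoned that a moderately exothermic step should have a central transition state, with stretching and forming in balance.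

Now the calculation takes over. The level is ωB97M-V/def2-TZVP//B3LYP-D3(BJ)/def2-SVP in the gas phase and the energies are given in electronic energy, unless something else is named; a barrier is counted from the complex of the two partners.

What does it cost to bring the two partners to the saddle point? The electronic distortion energy of partner A at B3LYP-D3(BJ)/def2-SVP in the gas phase, 33.6 kcal/mol, is larger than that of partner B, 19.5 kcal/mol. The distorted partners then meet with an electronic interaction energy of -22.4 kcal/mol between the two distorted partners at the transition state at B3LYP-D3(BJ)/def2-SVP in the gas phase.

How high is the barrier itself? Three levels answer on the same geometries. With the saddle point and the minima on both sides kept as optimised at B3LYP-D3(BJ)/def2-SVP, the barrier in electronic energy above the complex of the two partners in the gas phase comes to 33.6 kcal/mol at B3LYP-D3(BJ)/def2-SVP, 39.0 kcal/mol at M06-2X/def2-TZVP and 40.3 kcal/mol at ωB97M-V/def2-TZVP. The blind forecast of 37.0 kcal/mol for the barrier in electronic energy above the complex of the two partners at ωB97M-V/def2-TZVP//B3LYP-D3(BJ)/def2-SVP in the gas phase lies 3.3 kcal/mol under the calculated value.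

What kind of path is it, and where does it end? The path has a single stage. The step comes with a reaction energy of -19.8 kcal/mol in electronic energy between the minima at the two ends of the path at ωB97M-V/def2-TZVP//B3LYP-D3(BJ)/def2-SVP in the gas phase.

Where is H7 at the saddle point? On the side it leaves, the optimised structures have a C7-H7 distance of 1.10 Å at the reactant end of the path and a C7-H7 distance of 1.33 Å at the transition state. The forecast of 1.30 Å for C7-H7 is 0.03 Å shorter than the calculated value and counts as a hit.

On the side that receives it, the calculation has a C3-H7 distance of 1.10 Å at the product end of the path and a C3-H7 distance of 1.45 Å at the transition state. The forecast of 1.48 Å for C3-H7 is 0.03 Å longer than the calculated value and counts as a hit.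

What of the new carbon-carbon bond, the other bond that closes the ring? Its computed values are a C9-C1 distance of 2.14 Å and a C9-C1 distance of 1.56 Å at the product end of the path.

The last question concerns the whole transition state. By bond order is meant the Wiberg bond order in the IAO basis, by charge the IAO charge, at B3LYP-D3(BJ)/def2-SVP. The saddle point carries a bond order of 0.41 for C3-H7 at the transition state, a bond order of 0.44 for C9-C1 and a bond order of 0.52 for C7-H7. Around the ring stand a bond order of 1.29 for C5-C7, a bond order of 1.44 for C1-C5 and a bond order of 1.38 for C9-C3. At the transition state, C9-C1 and C3-H7 are about equally far along, and at the transition state, C7-H7 and C3-H7 are about equally far along. The three forming and breaking bonds have made 44% of their change in bond order on average at the transition state, and the structure has a synchronicity of 0.98 at the transition state. The blind forecast that the transition state would be central holds: the transition state is central.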